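Study notes on one step, drawn structures first. `COc1ccc(C(=O)C[C@@]2([OH:9])C(=O)Nc3cc(Cl)c(Cl)cc32)cc1.CN(C)c1cc[n+:3]([C:1](C)=O)cc1.CC(=O)[O-:7]>>COc1ccc(C(=O)C[C@@]2([O:9][C:1](C)=O)C(=O)Nc3cc(Cl)c(Cl)cc32)cc1.CC(=O)[OH:7].CN(C)c1cc[n:3]cc1`

The substrate has a five-membered lactam ring fused to a benzene ring with two chlorines. O9 carries H9 and stands on the ring carbon next to the lactam carbonyl. That same carbon bears the arm with the methoxyphenyl ketone. In the acetyl dimethylaminopyridinium, C1 is bonded to N3, and N3 carries the positive charge as drawn. The acetate carries the negative charge on O7. On the product side, O9 bears the acetyl group, O7 bears the former H9, and the pyridine is neutral. O9-C1 and H9-O7 form; C1-N3 and O9-H9 break.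

As drawn, the step is an acyl transfer from an acyl pyridinium ion to an alcohol, with a carboxylate taking the proton.

The forecaster was given the structures, the bonds that change, the method and what was asked, and no number. The forecaster pictured a tight ion pair on the reactant side, with acetate held on the charged ring. The forecaster reasoned that this pair would give up part of its electrostatic stabilization as the charge is neutralized. The forecaster thought the dimethylamino group would make the acetyl dimethylaminopyridinium less electrophilic and the leaving group somewhat poorer. The forecaster judged that approach to C1 should be hindered at a tertiary hydroxyl group. The forecaster reasoned that the neighbouring lactam carbonyl and the dichloroarene should make this hydroxyl a little more acidic, and that acetate could deprotonate it more readily. The forecaster inferred its barrier from the balance of these effects.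

For the geometry, the forecaster reasoned that a strong base in the gas phase should have advanced the proton transfer considerably. The forecaster pictured a nearly shared proton at the transition state, with O9-H9 stretched well beyond its normal length. The forecaster expected O9-C1 to be partly made and longer than a normal single bond.

The source of the energies and geometries is OrbMol v2, a neural network potential. The potential imitates ωB97M-V/def2-TZVPD. A small network trained on similar steps at the potential's target DFT level corrected the electronic energies. Gas-phase electronic energy is meant, counted from the path's first minimum; at the start of the path the molecules lie together as one complex. GFN2-xTB provided the bond orders, of Wiberg's kind.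

The step as a whole comes with a reaction energy of -11.3 kcal/mol between the minima at either end, with the products together as one complex. For the climb, the computation returns a barrier of 5.6 kcal/mol. The blind forecast of 13.0 kcal/mol for the barrier lies 7.4 kcal/mol over the calculated value. Just one starting arrangement and conformer of the partners was followed.

Now the atoms, beginning at the acetyl carbon. Around C1 and N3, the structures show C1-N3 measuring 1.48 Å at the start of the path and a C1-N3 distance of 1.52 Å in the transition state. The saddle point also carries a bond order of 0.85 for C1-N3.

Around O9 and C1, the computed structure has an O9-C1 distance of 2.10 Å at the transition state. The guess of 1.72 Å for O9-C1 is 0.38 Å shorter than the calculated value. The same saddle point carries a bond order of 0.26 for O9-C1. Next comes an O9-C1 distance of 1.37 Å at the end of the path.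

Then the proton. At O7, the computed geometry has H9-O7 at 1.05 Å in the transition state and a bond order of 0.66 for H9-O7. Its old partner O9 shows a bond order of 0.17 for O9-H9. For that bond, the two structures give an O9-H9 length of 1.02 Å at the start of the path and an O9-H9 distance of 1.45 Å at the transition state. The forecast of 1.22 Å for O9-H9 is 0.23 Å shorter than the calculated value. Electronic energies hold no zero-point energy, while a hydrogen moves in this step. The path ends with the pyridine off the carbon, and a shallow adduct in between cannot be ruled out at the reference level.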